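`N#Cc1cccc([N:5]=[N+:1]=[N-:3])c1.C1C[CH:4]=[CH:9]O1`

Student: Can you take me through what happens when this azide meets this ring, starting from the structures?

Tutor: Gladly. We begin with the ring of five reacting atoms: N5, N1 and N3 from the azide, C4 and C9 from its partner. Here is the reaction as drawn: `N#Cc1cccc([N:5]=[N+:1]=[N-:3])c1.C1C[CH:4]=[CH:9]O1>>N#Cc1cccc([N:5]2[N:1]=[N:3][C@@H:4]3CCO[C@H:9]23)c1`. The step drawn here, read from left to right, is a 1,3-dipolar cycloaddition of an azide to an alkene.

Let us read the two molecules slowly. In `N#Cc1cccc([N:5]=[N+:1]=[N-:3])c1` the chain of N5, N1 and N3 hangs on a benzene ring by N5. N1 carries the formal positive charge, and N3, at the open end of the chain, carries the formal negative charge. A cyano group stands on the same benzene ring, meta to N5. In `[CH:4]1=[CH:9]OCC1` we have a five-membered ring with one oxygen in it, and its double bond joins C4 to C9. C9 is the carbon bonded to the oxygen, and C4 is bonded to a methylene group.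

Now compare the two sides of the arrow. Two bonds form: N5-C9 and N3-C4. C9-C4 drops to a single bond, and N5-N1 drops to a single bond as well. In the drawn product the chain of N5, N1 and N3 is closed onto C4 and C9, and the new ring shares C9-C4 with the oxygen ring. N5 still carries the benzene ring.

That leaves open where the top of the path stands and how the two new bonds share out the change. Two conventions come with the numbers. What follows is electronic energy at B3LYP-D3(BJ)/def2-SVP in the gas phase, with each barrier counted from the complex of the two partners, wherever nothing else is named. Charges are IAO charges and bond orders are Wiberg bond orders in the IAO basis.

Where does the transition state lie? The transition state comes at 34% of the stretch of the path in which the bonds change. Take the two forming bonds, N5-C9 and N3-C4, at that place: at 34% of the stretch of the path in which the bonds change, the electronic energy at B3LYP-D3(BJ)/def2-SVP in the gas phase is 14.7 kcal/mol above the complex of the two partners, with N5-C9 at 2.37 Å (bond order 0.20), N3-C4 at 2.07 Å (0.39). That climb comes out as a barrier of 14.7 kcal/mol at B3LYP-D3(BJ)/def2-SVP in the gas phase, in electronic energy, above the complex of the two partners. Beside it stands a barrier of 19.6 kcal/mol at ωB97M-V/def2-TZVP//B3LYP-D3(BJ)/def2-SVP in the gas phase, in electronic energy, above the complex of the two partners.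

How far have the two forming bonds come at the transition state? At the transition state the two forming bonds stand, on average, at 30% of their change in bond order; under 40% counts as early and over 60% as late, so it is early; the per cent of the stretch measures something else, the place on the way.

Do N5-C9 and N3-C4 change together, or one after the other? Along the path N5-C9 lags behind N3-C4. N3-C4 reaches half of its change at 40% of the stretch of the path in which the bonds change, and N5-C9 reaches half of its change at 63% of that stretch. The path runs in one stage.

Then look at N5-C9 and N3-C4 once more, on the other side of the transition state: at 74% of the stretch of the path in which the bonds change, the electronic energy at B3LYP-D3(BJ)/def2-SVP in the gas phase is 0.9 kcal/mol below the complex of the two partners, with N5-C9 at 1.94 Å (bond order 0.60), N3-C4 at 1.51 Å (0.94). From the point at 74% of that stretch the energy has 27.8 kcal/mol yet to fall to the minimum at the product end of the path. The step comes with a reaction energy of -28.7 kcal/mol at B3LYP-D3(BJ)/def2-SVP in the gas phase, in electronic energy, between the minima at the two ends of the path.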